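`C[Si](C)(C)[C:3](=[CH2:6])[CH-:5][N+:4]#[C:9]C>>C[Si](C)(C)[C:3]1=[CH:5][N:4]=[C:9](C)[CH2:6]1` and `C[C:9]#[N+:4][CH-:5][C:3](C1CCCC1)=[CH2:6]>>C[C:9]1=[N:4][CH:5]=[C:3](C2CCCC2)[CH2:6]1`

Taken from left to right as drawn, the one reaction is a 1,5-electrocyclisation of a C-vinyl nitrile ylide and so is the other.

Same in both: the left-hand side is an open chain of five atoms, C6, C3, C5, N4, C9, with a methyl group on C9, and the right-hand side is a five-membered ring of those same atoms. On the left of the trimethylsilyl member and of the cyclopentyl member alike, C6 is a methylene end double-bonded to C3, C5 carries one hydrogen and a formal minus charge, and N4 carries a formal plus charge and a triple bond to C9. The right-hand side has no formal charges. New on the right: C9-C6 forms, and that closes the ring. No bond is lost outright in either reaction. C3-C6 drops to a single bond, C5-C3 rises to a double bond, and C9-N4 is drawn double where the left-hand side has it triple. The one changed group: a trimethylsilyl group, bonded through silicon, in the trimethylsilyl member; a cyclopentyl group, bonded through a ring carbon, in the cyclopentyl member. On both sides it sits on C3, an atom whose bonds change, and on the right C3 is next to C6, one end of the new bond.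

Either member's reaction energy is a difference between the reactant and the product, each at its lowest located minimum: right-hand side less left-hand side; structures are not part of the comparison: reactants and products are those of B3LYP-D3(BJ)/def2-SVP, and so are the harmonic frequencies; the four reaction energies are computed at B3LYP-D3(BJ)/def2-SVP for the gas phase; which member has the lower, that is the more negative, reaction energy is said only for differences above 1.0 kcal/mol; in the free energies the temperature is 298.15 K and each molecule is an ideal gas at 1 atm.

In electronic energy, -42.3 kcal/mol is computed as the reaction energy of the trimethylsilyl member, -41.0 kcal/mol as that of the cyclopentyl member: the trimethylsilyl member is lower in reaction energy by 1.3 kcal/mol.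

In free energy the reaction energy of the trimethylsilyl member is -40.1 kcal/mol and that of the cyclopentyl member -38.9 kcal/mol; the two differ by 1.2 kcal/mol, with the trimethylsilyl member the lower.

Run the cyclopentyl member's reaction forwards and the trimethylsilyl member's backwards, on paper: the energy of that exchange is the cyclopentyl member's reaction energy less the trimethylsilyl member's.

From electronic energy to free energy, +2.2 kcal/mol is the shift of the trimethylsilyl member's reaction energy and +2.1 kcal/mol that of the cyclopentyl member's; the difference between the two changes by 0.1 kcal/mol, from +1.3 kcal/mol to +1.2 kcal/mol.

In this class, where 112 pairs of 98 reactions are counted, one reaction energy shifts by 3.9 kcal/mol and a pair's difference by 0.6 kcal/mol (median sizes); in eight pairs out of ten the difference changes by 1.1 kcal/mol at most; of 81 pairs with a lower member in electronic energy, that member is still the lower in free energy in 78, the other one in none, and the call is too close in 3; this pair is part of that count.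

In the case of one more pair from this class, the difference in electronic energy is kept as the estimate in free energy, with 1.1 kcal/mol either way covering eight cases out of ten; in 78 of the 81 ranked pairs the lower member stays the same; for a single reaction energy the median shift is 3.9 kcal/mol, two times the difference's 0.6 kcal/mol or more; whether the harmonic treatment is right in itself, these counts do not say.

This pair's own difference changes by 0.1 kcal/mol between the two settings, within the rule's 1.1 kcal/mol; the ranking is the same both times: the trimethylsilyl member lies lower in electronic energy and in free energy.

How often such an estimate holds was counted on some computed cases of the class; for further cases it may hold less often.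

With the geometries unchanged, a better level, ωB97M-V/def2-TZVP, gives electronic reaction energies of -52.1 kcal/mol for the trimethylsilyl member and -49.9 kcal/mol for the cyclopentyl member.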